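The step as drawn is `CCO[C:2](/[CH:1]=[N:3]/C)=[C:8](\C)[CH3:6]>>CCO/[C:2](=[CH:1]/[NH:3]C)[C:8](C)=[CH2:6]`. What can be read off it before any calculation? On the left, C2 carries the ethoxy group and is double-bonded to C8. C8 carries two methyl groups, and one of them is the carbon C6, which holds H6. On the other side of C2 stands C1, with one hydrogen of its own, double-bonded to N3, and N3 carries a methyl group. On the right, the former H6 stands on N3.

Which bonds have to change? The H6-N3 bond forms and the H6-C6 bond breaks. Along the chain, C6-C8 rises to a double bond, C8-C2 drops to a single bond, C2-C1 rises to a double bond, and C1-N3 drops to a single bond. The step drawn here, read from left to right, is a [1,5] sigmatropic shift of hydrogen from a methyl group, cis to the imine carbon and facing the lone pair of nitrogen, to the nitrogen of a 1-azadiene, giving a dienamine.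

How high is the saddle point between these two structures? One saddle point can be quoted as several numbers, and a sceptic asks of each one what it is counted from, by which method and in which medium. So the terms come before any figure. The setting, unless another is named: electronic energy, ωB97M-V/def2-TZVP//B3LYP-D3(BJ)/def2-SVP, the gas phase, with a barrier measured from the reactant at its lowest located minimum. On those terms the calculation arrives at a 32.0 kcal/mol barrier at ωB97M-V/def2-TZVP//B3LYP-D3(BJ)/def2-SVP in the gas phase, in electronic energy, above the reactant at its lowest located minimum.

From where is the count taken? One molecule enters this step, with no separated partners to consider. The path, though, ends on a minimum of its own at the reactant side. Counted from that point, the climb comes out as a 30.3 kcal/mol barrier at ωB97M-V/def2-TZVP//B3LYP-D3(BJ)/def2-SVP in the gas phase, in electronic energy, above the minimum at the reactant end of the path.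

What happens to the figure when the method changes and the geometries stay? Level after level on the same structures (the saddle point and the minima on both sides, from B3LYP-D3(BJ)/def2-SVP), the barrier in electronic energy above the reactant at its lowest located minimum in the gas phase reads 28.0 kcal/mol at B3LYP-D3(BJ)/def2-SVP, 30.6 kcal/mol at ωB97X-D/6-311+G(d,p), 29.0 kcal/mol at ωB97X-D/def2-SVP, 31.2 kcal/mol at ωB97X-D/def2-TZVP and 32.0 kcal/mol at ωB97M-V/def2-TZVP. Each of these can then be set against the method that produced the geometries. For the first comparison, going from B3LYP-D3(BJ)/def2-SVP to ωB97X-D/def2-SVP//B3LYP-D3(BJ)/def2-SVP, in electronic energy in the gas phase, moves the barrier, counted from the reactant at its lowest located minimum, by 1.0 kcal/mol: the two values count as about the same. For the second, going from B3LYP-D3(BJ)/def2-SVP to ωB97X-D/6-311+G(d,p)//B3LYP-D3(BJ)/def2-SVP, in electronic energy in the gas phase, raises the barrier, counted from the reactant at its lowest located minimum, by 2.6 kcal/mol. For the third, going from B3LYP-D3(BJ)/def2-SVP to ωB97X-D/def2-TZVP//B3LYP-D3(BJ)/def2-SVP, in electronic energy in the gas phase, raises the barrier, counted from the reactant at its lowest located minimum, by 3.2 kcal/mol.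

What remains to be asked of the medium? Two solvents were tried, each with two continuum models. For the first solvent, at B3LYP-D3(BJ)/def2-SVP, in electronic energy, a conductor-like polarizable continuum model of toluene in place of the gas phase moves the barrier, counted from the reactant at its lowest located minimum, by 0.5 kcal/mol: the two values count as about the same. With its other model, at B3LYP-D3(BJ)/def2-SVP, in electronic energy, the SMD (solvation model based on density) continuum model of toluene in place of the gas phase moves the barrier, counted from the reactant at its lowest located minimum, by 0.3 kcal/mol: the two values count as about the same. Turning to the second solvent, at B3LYP-D3(BJ)/def2-SVP, in electronic energy, a conductor-like polarizable continuum model of acetonitrile in place of the gas phase raises the barrier, counted from the reactant at its lowest located minimum, by 1.1 kcal/mol. With the other model of that solvent, at B3LYP-D3(BJ)/def2-SVP, in electronic energy, the SMD (solvation model based on density) continuum model of acetonitrile in place of the gas phase moves the barrier, counted from the reactant at its lowest located minimum, by 0.9 kcal/mol: the two values count as about the same.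

Where does the step lead? The step carries a 4.0 kcal/mol reaction energy at B3LYP-D3(BJ)/def2-SVP in the gas phase, in electronic energy, between the minima at the two ends of the path. The path has a 4.3 kcal/mol reaction energy at ωB97M-V/def2-TZVP//B3LYP-D3(BJ)/def2-SVP in the gas phase, in electronic energy, between the minima at the two ends of the path.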